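Which bonds between the labelled atoms have to be made and broken in `O[c:4]1[n:9][nH][c:5](O)[cH:1]1>>O[C:4]1=[CH:1][C:5]2(O)N[N:9]12`? A carbon-nitrogen bond forms, an aromatic carbon-carbon bond becomes a double bond, an aromatic carbon-carbon bond becomes a single bond, two aromatic carbon-nitrogen bonds become single bonds and an aromatic nitrogen-nitrogen bond becomes a single bond: this step and the other members of its class, steps that start from one molecule, taken from two public data sets and computed anew, share this pattern of bonds. For the class it counts which bonds change and which of them share an atom, nothing else in the molecule; no member has more than 10 non-hydrogen atoms.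

What does the reactant hold at these atoms? It is a five-membered aromatic ring of three carbons and two nitrogens, the nitrogens bonded to each other. C4 bears a hydroxyl group and is bonded to N9 and C1. C5 bears another hydroxyl group and is bonded to C1 and to the ring nitrogen that carries a hydrogen. C1, between C4 and C5, bears a hydrogen, and N9 bears none.

Which labelled bonds change? C5-N9 forms across the ring, and it is the one new bond; none breaks. C5-C1 drops to a single bond, C4-N9 drops to a single bond, and C4-C1 rises to a double bond.

What is new in the product? The bond C5-N9 divides the old ring into a three-membered ring of C5, N9 and the hydrogen-bearing nitrogen and a four-membered ring of C4, C1, C5 and N9, and the two rings share C5-N9. The four-membered ring holds the double bond, with the hydroxyl group on C4 and the hydrogen on C1. C5 now bears its hydroxyl group, C1 and two nitrogens, and N9 is bonded to C4, C5 and the other nitrogen.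

Counted from the minimum at the reactant end of the path: electronic energies, gas phase, geometries from B3LYP-D3(BJ)/def2-SVP throughout.

-5.3 kcal/mol: by so much this step's barrier moves from B3LYP-D3(BJ)/def2-SVP, 87.8 kcal/mol, to ωB97M-V/def2-TZVP, 82.5 kcal/mol. Among the 55 steps of its class computed alike the median move is -5.1 kcal/mol; between -5.6 kcal/mol and -4.1 kcal/mol lie eight of ten: this step lies inside that span. The rule to carry over to a next step of this class computed alike: barrier at B3LYP-D3(BJ)/def2-SVP plus the class's median gives the barrier at ωB97M-V/def2-TZVP, within 1.0 kcal/mol for eight of ten or more of the steps counted. If nothing is added, this step's barrier at B3LYP-D3(BJ)/def2-SVP is 5.3 kcal/mol off the one at ωB97M-V/def2-TZVP; with the median added the sum reads 82.7 kcal/mol and misses by 0.2 kcal/mol: within the allowance. This step belongs to the 55 steps counted.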